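In `C[C:6](C)=[CH:9][CH2:4][O:8][S@@:5](=O)CC#N>>C[C:6](C)([CH:9]=[CH2:4])[S:5](=O)(CC#N)=[O:8]`, the new bond C6-S5 forms and C4-O8 breaks. As drawn, from left to right, this step is a [2,3] rearrangement of an allyl sulfinate to an allyl sulfone. S5 keeps O8 and gains C6, the carbon that carries the two methyl groups, while the carbon chain loses its link to O8 at C4. The double bond of the chain shifts: C6-C9 drops to a single bond and C9-C4 rises to a double bond. O8-S5 rises to a double bond, and the cyanomethyl group stays on S5 throughout. At the transition state the reacting atoms form a ring of five atoms: S5, O8, C4, C9 and C6.

Several questions stand open. How high does the saddle point lie above the reactant? From which starting point is that height taken? How does the number move with the level of theory, and what does a surrounding medium do to it?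

To speak of a height at all, one convention has to be fixed: here the level is ωB97M-V/def2-TZVP//B3LYP-D3(BJ)/def2-SVP in the gas phase, energies are told in electronic energy and a barrier is measured from the reactant at its lowest located minimum, save where something else is named. The calculation assigns the step a 32.5 kcal/mol barrier above the reactant at its lowest located minimum, in electronic energy at ωB97M-V/def2-TZVP//B3LYP-D3(BJ)/def2-SVP in the gas phase. The reactant at its lowest located minimum is one starting point. The end of the path traced down from the saddle point is another, a minimum of its own. The same saddle point carries a 31.2 kcal/mol barrier above the minimum at the reactant end of the path, in electronic energy at ωB97M-V/def2-TZVP//B3LYP-D3(BJ)/def2-SVP in the gas phase.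

Next comes the level of theory, with the geometries held fixed. What becomes of the saddle point when the energies alone are taken anew? The barrier in electronic energy above the reactant at its lowest located minimum in the gas phase, always with the saddle point and the minima on both sides as optimised at B3LYP-D3(BJ)/def2-SVP, comes to 31.7 kcal/mol at B3LYP-D3(BJ)/def2-SVP, 32.2 kcal/mol at B3LYP/6-31G(d), 34.9 kcal/mol at M06-2X/def2-TZVP, 28.0 kcal/mol at PBE0-D3(BJ)/def2-TZVP and 32.5 kcal/mol at ωB97M-V/def2-TZVP. Each of these values can be set against the level on which the geometries were optimised. Going from B3LYP-D3(BJ)/def2-SVP to B3LYP/6-31G(d)//B3LYP-D3(BJ)/def2-SVP, in electronic energy in the gas phase, moves the barrier, counted from the reactant at its lowest located minimum, by 0.5 kcal/mol: the two values count as about the same. Going from B3LYP-D3(BJ)/def2-SVP to M06-2X/def2-TZVP//B3LYP-D3(BJ)/def2-SVP, in electronic energy in the gas phase, raises the barrier, counted from the reactant at its lowest located minimum, by 3.2 kcal/mol. Going from B3LYP-D3(BJ)/def2-SVP to PBE0-D3(BJ)/def2-TZVP//B3LYP-D3(BJ)/def2-SVP, in electronic energy in the gas phase, lowers the barrier, counted from the reactant at its lowest located minimum, by 3.7 kcal/mol.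

Two solvents, each in two continuum models, complete the comparison. The barrier, counted from the reactant at its lowest located minimum, falls by 4.0 kcal/mol on the way from the gas phase into a conductor-like polarizable continuum model of acetonitrile, at B3LYP-D3(BJ)/def2-SVP, in electronic energy, and the barrier, counted from the reactant at its lowest located minimum, falls by 3.4 kcal/mol on the way from the gas phase into the SMD (solvation model based on density) continuum model of acetonitrile, at B3LYP-D3(BJ)/def2-SVP, in electronic energy. In the second solvent, the barrier, counted from the reactant at its lowest located minimum, falls by 2.2 kcal/mol on the way from the gas phase into a conductor-like polarizable continuum model of toluene, at B3LYP-D3(BJ)/def2-SVP, in electronic energy, and the barrier, counted from the reactant at its lowest located minimum, falls by 1.6 kcal/mol on the way from the gas phase into the SMD (solvation model based on density) continuum model of toluene, at B3LYP-D3(BJ)/def2-SVP, in electronic energy.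

What remains is where the step leads: the sulfone `[CH2:4]=[CH:9][C:6](C)(C)[S:5](=O)(=[O:8])CC#N`, with the vinyl group now on C6. The step has a reaction energy that comes to -6.0 kcal/mol between the minima at the two ends of the path, in electronic energy at ωB97M-V/def2-TZVP//B3LYP-D3(BJ)/def2-SVP in the gas phase. The path also has a reaction energy that comes to 5.8 kcal/mol between the minima at the two ends of the path, in electronic energy at B3LYP-D3(BJ)/def2-SVP in the gas phase.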